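`CC[C@@:7]1(c2cc(F)cc(F)c2)[CH2:2][C:3](=O)[O:6]1>>CC[C:7](c1cc(F)cc(F)c1)=[CH2:2].O=[C:3]=[O:6]`

`CC[C@@:7]1(C2CCCC2)[CH2:2][C:3](=O)[O:6]1>>CC[C:7](C1CCCC1)=[CH2:2].O=[C:3]=[O:6]`

Each of the two reactions drawn here, read from left to right, is a loss of carbon dioxide from a beta-lactone ([2+2] cycloreversion to an alkene).

The 3,5-difluorophenyl member and the cyclopentyl member both start from a four-membered lactone ring, and both carry an ethyl group on that ring. The ring atoms are C7, C2, C3 and O6: C7 is a carbon with no hydrogen, C2 a methylene carbon, C3 the carbonyl carbon, and O6 the ring oxygen that joins C3 back to C7. In each member two ring bonds break, C2-C3 and C7-O6, and no bond forms between atoms that were previously unjoined. The two remaining ring bonds stay in place: C2-C7 rises to a double bond, and O6-C3 rises to a double bond.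

The one group that is changed stands on C7, beside the ethyl group. In the 3,5-difluorophenyl member it is a benzene ring attached through one ring carbon, with fluorine on both positions meta to that carbon. In the cyclopentyl member it is a saturated ring of five carbons, attached through one ring carbon. This group sits directly on an atom that loses a bond, C7-O6, and its own bond to C7 remains intact. Each member gives carbon dioxide, built from C3, O6 and the carbonyl oxygen, and an alkene with C2 as its methylene end; the other alkene carbon, C7, bears the ethyl group and the changed group.

The geometries come from B3LYP-D3(BJ)/def2-SVP for both levels; either member's barrier starts from the reactant at its lowest located minimum; gaps of 1.0 kcal/mol or less are left uncalled; the barriers are told in electronic energy, in the gas phase. For the 3,5-difluorophenyl member the barrier at B3LYP/def2-SVP is 34.5 kcal/mol, for the cyclopentyl member it is 32.7 kcal/mol: the two lie 1.8 kcal/mol apart, and the cyclopentyl member has the lower barrier. The 3,5-difluorophenyl member comes to a barrier of 34.0 kcal/mol at B3LYP-D3(BJ)/def2-SVP, the cyclopentyl member to one of 31.9 kcal/mol: the cyclopentyl member has the lower one, by 2.1 kcal/mol. Set against B3LYP/def2-SVP, B3LYP-D3(BJ)/def2-SVP moves the 3,5-difluorophenyl member's barrier by -0.5 kcal/mol and the cyclopentyl member's by -0.8 kcal/mol; taken as the cyclopentyl member's barrier less the 3,5-difluorophenyl member's, the gap is -1.8 kcal/mol at B3LYP/def2-SVP and -2.1 kcal/mol at B3LYP-D3(BJ)/def2-SVP, a move of 0.3 kcal/mol. With 196 pairs of 106 reactions of this class counted, barriers move by 0.7 kcal/mol in the median, gaps by 0.2 kcal/mol, each taken without its sign; in eight of ten pairs the gap moves by 0.4 kcal/mol at most; of the 147 pairs whose gap is called at B3LYP/def2-SVP, the order is kept at B3LYP-D3(BJ)/def2-SVP by 144, turned round by none and too close to call for 3; this pair is one of those counted. Where a further pair of the class comes in, the estimate of the gap at B3LYP-D3(BJ)/def2-SVP is the gap at B3LYP/def2-SVP, to within 0.4 kcal/mol in eight cases of ten; a barrier by itself moves by 0.7 kcal/mol in the median, at least twice as far as a gap (0.2 kcal/mol); how true either level is lies outside these numbers. The gap of this pair moves by 0.3 kcal/mol, which lies within the 0.4 kcal/mol of eight in ten; and the order stands: the lower barrier is the cyclopentyl member's at B3LYP/def2-SVP and at B3LYP-D3(BJ)/def2-SVP.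

How often such an estimate holds was counted on some computed cases of the class; for further cases it may hold less often.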